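How far along its path does the saddle point of this step come, and does it go with the others of its class?

Let us begin at the reacting atoms and the groups they carry, in the reaction as drawn: `C[CH:6]=[N+:2]=[N-:3].CC/[CH:4]=[CH:1]/C=O>>CC[C@H:4]1[C@H:6](C)[N:2]=[N:3][C@@H:1]1C=O`. The step drawn here, read from left to right, is a 1,3-dipolar cycloaddition of a diazo compound to an alkene.

Take the diazo compound. It offers a chain of three reacting atoms: C6, N2 and N3. C6 carries one methyl group and one hydrogen. N2, in the middle of the chain, carries a formal plus charge and no group. N3, at the end of the chain, carries a formal minus charge and no group either. C6 is drawn with a double bond to N2, and N2 with a double bond to N3.

Now the alkene. Its two reacting atoms are C4 and C1, joined by a double bond drawn trans. C4 carries an ethyl group and one hydrogen. C1 carries an aldehyde group and one hydrogen, and the carbon of that aldehyde group is bonded directly to C1.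

What happens to these atoms? Two bonds form. C6 joins C4 in the new bond C6-C4, and N3 joins C1 in the new bond N3-C1. Each end of the three-atom chain thus meets one carbon of the alkene: C6 meets the carbon with the ethyl group, and N3 meets the carbon with the aldehyde group. C6-N2 drops to a single bond, and C4-C1 drops to a single bond. N2 and N3 are joined by a double bond in the drawing of the diazo compound and again in the drawing of the product, and in the product neither of them bears a formal charge. No atom is lost: every atom of both molecules ends up in the one product.

The product is a ring of five atoms, running C4, C6, N2, N3, C1 and back to C4. The methyl group stays on C6, the ethyl group on C4 and the aldehyde group on C1. Each of these three ring carbons keeps one hydrogen and is drawn with a defined configuration.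

In the calculation the saddle point has the aldehyde's carbonyl group s-cis to the reacting double bond C4-C1, and there the reacting atoms form a ring of five atoms.

Counted from the complex of the two partners, the energies are electronic, at B3LYP-D3(BJ)/def2-SVP in the gas phase; how far a bond has come is measured by the share made of its change in Wiberg bond order from end to end of the path. The step has a barrier of 9.4 kcal/mol and a reaction energy of -24.7 kcal/mol. The saddle point has C6-C4 at 2.13 Å (bond order 0.40) and N3-C1 at 2.52 Å (bond order 0.19). There the two forming bonds have come 29% of their way on the mean; in its class, 657 steps computed alike, the median is 34% and eight of ten lie between 27% and 39%: this step lies inside that span. Cut in two at their median reaction energy, -23.3 kcal/mol, these steps part so: the more downhill half has its saddle points at a median of 32%, the other half at 37%: in this class the bonds have come less far at the saddle points of the more downhill steps; this step is of the more downhill half. Its class beside two others computed alike, in the order of their median reaction energies; each gives that median and the median of how far the bonds have come at the saddle points: a Curtius rearrangement, 165 steps: -47.7 kcal/mol, 35%; this step's class, 657 steps: -23.3 kcal/mol, 34%; an azide-tetrazole ring closure, 382 steps: +0.9 kcal/mol, 36%. A next step of this step's class has 7 points to allow for around the class's median: eight of ten or more of its steps keep within that; less far the more downhill that next step is. For steps of this kind the more reliable ωB97M-V/def2-TZVP puts the reaction energy about 8 kcal/mol lower than B3LYP-D3(BJ)/def2-SVP does, which would make it about -33 kcal/mol for this step. At ωB97M-V/def2-TZVP the median reaction energy for this step's class would be about -31 kcal/mol in place of -23.3 kcal/mol. At ωB97M-V/def2-TZVP the median reaction energy for the Curtius rearrangement would be about -56 kcal/mol in place of -47.7 kcal/mol. At ωB97M-V/def2-TZVP the median reaction energy for the azide-tetrazole ring closure would be about -5 kcal/mol in place of +0.9 kcal/mol, so over half of the steps counted for it are downhill, not uphill.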